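Start with what sits on or next to the reacting atoms in `C/[N+:9]([CH2-:7])=[CH:3]/C#N.C[Se][CH:1]=[CH2:4]>>C[Se][C@H:1]1[C@@H:3](C#N)[N:9](C)[CH2:7][CH2:4]1`: a cyano group on C3, a methyl group on N9, a methylseleno group on C1, and two hydrogens each on C7 and C4. As drawn, from left to right, this step is a 1,3-dipolar cycloaddition of an azomethine ylide to an alkene.

The ylide `C/[N+:9]([CH2-:7])=[CH:3]/C#N` reacts through its three-atom unit C7, N9 and C3. C7 is a methylene end with a formal negative charge. N9 carries the formal positive charge and a double bond to C3. C3 has one hydrogen beside its cyano group. The alkene `C[Se][CH:1]=[CH2:4]` is methyl vinyl selenide. C1 is the vinyl carbon bonded to selenium and has one hydrogen. C4 is the terminal methylene carbon. The selenium stands directly on a reacting carbon, and its other substituent is a methyl group.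

Two bonds form in this step. C3-C1 joins the cyano-bearing end of the ylide to the selenium-bearing carbon of the alkene. C7-C4 joins the methylene end of the ylide to the terminal carbon of the alkene. C1-C4 and C3-N9 each drop to a single bond. The transition state of this step has the exo shape.

New in the product `C[Se][C@H:1]1[C@@H:3](C#N)[N:9](C)[CH2:7][CH2:4]1` is a five-membered ring, a pyrrolidine, with N9 as its ring nitrogen. The formal charges are gone, and N9 is a neutral amine nitrogen bearing its methyl group. C3 bears the cyano group and C1 the methylseleno group, each with one hydrogen, and both are stereocentres as drawn.

Barriers from the complex of the two partners, in electronic energy, in the gas phase, on geometries optimised at B3LYP-D3(BJ)/def2-SVP. From the separated molecules this step's barrier at B3LYP-D3(BJ)/def2-SVP reads -0.9 kcal/mol: the minus sign means that the saddle point lies below them; they first bind to a complex 7.9 kcal/mol below them, and from that complex the barriers here are counted. Keep basis-set superposition in mind: with a double-zeta basis, partners that sit close use each other's basis functions, so the complex and the saddle point both come out a few kcal/mol too low relative to the separated molecules. Between B3LYP-D3(BJ)/def2-SVP and B3LYP-D3(BJ)/def2-TZVP this step's barrier moves by +1.1 kcal/mol: from 7.0 kcal/mol to 8.1 kcal/mol. In its class, 308 steps computed alike, the same change comes to +1.4 kcal/mol in the median and to between +0.8 kcal/mol and +1.9 kcal/mol in eight of ten: this step lies inside that span. For a next step of this class computed alike: add the class's median to the barrier at B3LYP-D3(BJ)/def2-SVP and allow for 0.6 kcal/mol: in eight of ten or more of these steps the sum lay that near the barrier at B3LYP-D3(BJ)/def2-TZVP. For this step the sum is 8.4 kcal/mol and the barrier at B3LYP-D3(BJ)/def2-TZVP 8.1 kcal/mol: 0.3 kcal/mol apart, within the allowance; without the median added the miss is 1.1 kcal/mol; this step is one of the 308 steps counted.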